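What can be read off the drawing before any energy is asked for? In `CC(=O)[C:5]#[N+:8][O-:7]` the carbon C5 bears an acetyl group on one side and is joined to N8 on the other, and N8 carries the oxygen O7 with its formal negative charge. In `CC(=O)N(C)[CH:2]=[CH2:3]` the carbon C2 bears the nitrogen of an N-methylacetamide group, whereas C3 is an unsubstituted methylene end. The product `CC(=O)N(C)[C@@H:2]1[C:5](C(C)=O)=[N:8][O:7][CH2:3]1` holds a five-membered ring. To reach it, C5-C2 forms and O7-C3 forms in the same step.

What would one say of the energies from these drawings alone? The forecaster reasoned that the acetyl group would bring down the empty orbital of the nitrile oxide, while it thought the amide nitrogen would push up the filled orbital of the alkene. The barrier should then lie somewhat below that of an alkene without such help. The forecaster thought that some conjugation between amide nitrogen and alkene would have to be paid for on the way up. For the reaction energy the forecaster reasoned that two pi bonds would be traded for two sigma bonds, so it expected a strong release of energy.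

Which number is meant by the barrier has to be settled next: what follows is electronic energy at ωB97M-V/def2-TZVP on geometries from B3LYP-D3(BJ)/def2-SVP in the gas phase wherever nothing else is named, with each barrier counted from the separated molecules. The saddle point then stands at a barrier of 16.1 kcal/mol in electronic energy above the separated molecules at ωB97M-V/def2-TZVP//B3LYP-D3(BJ)/def2-SVP in the gas phase. On that height, the blind forecast of 10.0 kcal/mol for the barrier in electronic energy above the separated molecules at ωB97M-V/def2-TZVP//B3LYP-D3(BJ)/def2-SVP in the gas phase was 6.1 kcal/mol too low. The product side lies at a -48.0 kcal/mol reaction energy in electronic energy between the separate, relaxed molecules of the two sides at ωB97M-V/def2-TZVP//B3LYP-D3(BJ)/def2-SVP in the gas phase. The blind forecast of -45.0 kcal/mol for the reaction energy in electronic energy between the separate, relaxed molecules of the two sides at ωB97M-V/def2-TZVP//B3LYP-D3(BJ)/def2-SVP in the gas phase was 3.0 kcal/mol too high.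

What happens to the same saddle point when the kind of energy is changed? For the vibrational ground level, going from electronic energy to electronic energy with zero-point energy at B3LYP-D3(BJ)/def2-SVP in the gas phase moves the barrier, counted from the separated molecules, by 0.2 kcal/mol, which counts as about the same. The enthalpy of activation is the difference in heat content between saddle point and starting molecules, thermal energy included. For this step, going from electronic energy to enthalpy at B3LYP-D3(BJ)/def2-SVP in the gas phase moves the barrier, counted from the separated molecules, by 0.1 kcal/mol, which counts as about the same. Free energy is another matter: going from electronic energy to free energy (harmonic, 1 atm) at B3LYP-D3(BJ)/def2-SVP in the gas phase raises the barrier, counted from the separated molecules, by 12.2 kcal/mol. With the low modes treated otherwise, going from electronic energy to free energy (low modes after Grimme, 1 atm) at B3LYP-D3(BJ)/def2-SVP in the gas phase raises the barrier, counted from the separated molecules, by 13.5 kcal/mol. At the other standard state the calculation arrives at a barrier of 26.4 kcal/mol in free energy (harmonic, 1 M) above the separated molecules at ωB97M-V/def2-TZVP//B3LYP-D3(BJ)/def2-SVP in the gas phase.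

And what do other levels say on the same geometries? Side by side, the barrier in electronic energy above the separated molecules in the gas phase, always with the saddle point and the minima on both sides as optimised at B3LYP-D3(BJ)/def2-SVP, comes to 11.2 kcal/mol at B3LYP-D3(BJ)/def2-SVP, 14.3 kcal/mol at B3LYP-D3(BJ)/def2-TZVP, 12.0 kcal/mol at PBE0-D3(BJ)/def2-SVP and 16.1 kcal/mol at ωB97M-V/def2-TZVP. For the basis set alone, in electronic energy in the gas phase, the change from B3LYP-D3(BJ)/def2-SVP to B3LYP-D3(BJ)/def2-TZVP//B3LYP-D3(BJ)/def2-SVP raises the barrier, counted from the separated molecules, by 3.1 kcal/mol. For the other functional, in electronic energy in the gas phase, the change from B3LYP-D3(BJ)/def2-SVP to PBE0-D3(BJ)/def2-SVP//B3LYP-D3(BJ)/def2-SVP moves the barrier, counted from the separated molecules, by 0.8 kcal/mol, which counts as about the same.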